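On seeing the two structures, the forecaster thought that neither molecule would bring a strong push from its frontier orbitals. What exactly stands on the page? The reaction as drawn is `COC[N:8]=[N+:2]=[N-:4].COC(=O)C[C:3]#[CH:7]>>COC[n:8]1[n:2][n:4][c:3](CC(=O)OC)[cH:7]1`. As drawn, from left to right, this step is a 1,3-dipolar cycloaddition of an azide to an alkyne. Partner A is `COC[N:8]=[N+:2]=[N-:4]`, which bears N2, N4 and N8, and partner B is `[CH:7]#[C:3]CC(=O)OC`, which bears C3 and C7.

In partner A a methoxymethyl group stands on N8, N4 is the free end of the three-nitrogen chain, and N2 lies between them. In partner B the ester group is joined through a methylene carbon to C3, and C7 is the terminal carbon that carries hydrogen. Two bonds must form, N8-C7 and N4-C3.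

What should those groups do? The forecaster reasoned that the oxygen of the methoxymethyl group would perturb the azide orbitals only mildly. It reasoned that the methylene carbon would keep the ester group out of conjugation with the triple bond, and that the alkyne should behave close to a plain terminal alkyne. The barrier should then get no help from either frontier orbital. The forecaster mistook N4 for the more nucleophilic end, which in an azide is the substituted nitrogen, N8, and judged C3 the more electrophilic once the alkyne bends. N4-C3 should then be the shorter forming bond at the transition state, and N8-C7 should be the longer. The forecaster concluded that the transition state would be central, since the fragments should already have bent considerably.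

What has to be known first is the height of the barrier. The setting, unless another is named: electronic energy, ωB97M-V/def2-TZVP//B3LYP-D3(BJ)/def2-SVP, the gas phase, with a barrier measured from the separated molecules. Level after level on the same structures (the saddle point and the minima on both sides, from B3LYP-D3(BJ)/def2-SVP), the barrier in electronic energy above the separated molecules in the gas phase reads 11.8 kcal/mol at B3LYP-D3(BJ)/def2-SVP, 17.5 kcal/mol at M06-2X/6-311+G(d,p), 15.8 kcal/mol at PBE0-D3(BJ)/def2-TZVP, 18.0 kcal/mol at ωB97X-D/6-311+G(d,p) and 18.0 kcal/mol at ωB97M-V/def2-TZVP. The blind forecast of 25.0 kcal/mol for the barrier in electronic energy above the separated molecules at ωB97M-V/def2-TZVP//B3LYP-D3(BJ)/def2-SVP in the gas phase came out 7.0 kcal/mol too high.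

Is that height tied to the gas phase? At B3LYP-D3(BJ)/def2-SVP, in electronic energy, the SMD (solvation model based on density) continuum model of acetonitrile in place of the gas phase raises the barrier, counted from the separated molecules, by 2.0 kcal/mol. At B3LYP-D3(BJ)/def2-SVP, in electronic energy, the SMD (solvation model based on density) continuum model of toluene in place of the gas phase moves the barrier, counted from the separated molecules, by 0.5 kcal/mol: the two values count as about the same. Which pairing of frontier orbitals lies closer? The gap from the HOMO of partner B to the LUMO of partner A at B3LYP-D3(BJ)/def2-SVP, 6.6 eV, is smaller than the gap from the HOMO of partner A to the LUMO of partner B at B3LYP-D3(BJ)/def2-SVP, 7.4 eV. And what separates the two ends of the step? The calculation gives a reaction energy that comes to -77.3 kcal/mol between the separate, relaxed molecules of the two sides, in electronic energy at ωB97M-V/def2-TZVP//B3LYP-D3(BJ)/def2-SVP in the gas phase.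

Now the geometry of the saddle point. What distance separates N8 from C7 there? The optimised structure has N8-C7 at 2.14 Å at the transition state. The forecast of 2.25 Å for N8-C7 came out 0.11 Å too long, which counts as a hit. And what distance separates N4 from C3? The saddle point holds N4-C3 at 2.21 Å. The forecast of 2.15 Å for N4-C3 came out 0.06 Å too short, which counts as a hit. But the guess that N4-C3 would be the shorter forming bond does not hold: N8-C7 is the shorter. The path closes with N8-C7 at 1.36 Å at the product end of the path and N4-C3 at 1.37 Å.

Distances alone leave open how much bonding is present. The charges are IAO charges and the bond orders are of Wiberg's kind, in the IAO basis, at B3LYP-D3(BJ)/def2-SVP. The forming pair carries N8-C7 with a bond order of 0.30 at the transition state and N4-C3 with a bond order of 0.29. Against these stand N8-N2 with a bond order of 1.43, N2-N4 with a bond order of 2.15 and C7-C3 with a bond order of 2.54. What of the charge on each molecule? The calculation assigns a net charge of 0.01 e on partner A at the transition state and a net charge of -0.01 e on partner B at the transition state.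

How do the two new bonds move along the path? Along the path N8-C7 and N4-C3 change together, and the path runs in one stage. How far have they come at the saddle point? N8-C7 has covered 24% of the way to its product bond order at the transition state, and N4-C3 has covered 22% of the way to its product bond order. The two forming bonds have made 23% of their change in bond order on average. The blind forecast that the transition state would be central does not hold: this is an early transition state.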